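`O=c1o[cH:5][cH:2][cH:9][c:1]1Cl.c1coc([C:7]#[CH:8])n1>>O=C1O[C@H:5]2[CH:2]=[CH:9][C@:1]1(Cl)[C:7](c1ncco1)=[CH:8]2`

`O=c1o[cH:5][cH:2][cH:9][c:1]1Cl.[CH:7]#[CH:8]>>O=C1O[C@@H:5]2[CH:2]=[CH:9][C@@:1]1(Cl)[CH:7]=[CH:8]2`

The two reactions drawn here belong to one class: read from left to right, each is a Diels-Alder reaction of a 2-pyrone with an alkyne.

The single change between the two structures sits on C7 of the alkyne: the oxazol-2-yl member carries an oxazol-2-yl group on that carbon, and the hydrogen member carries a hydrogen. The oxazol-2-yl group is a five-membered ring holding one oxygen and one nitrogen, tied to C7 through the ring carbon between those two atoms. C7 is one of the two alkyne carbons that gain a bond, so the change stands directly on a reacting atom. C8, at the other end of the triple bond, carries a hydrogen in both members.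

The other partner is the same in both reactions: the pyrone, a six-membered lactone ring made of a ring oxygen, a carbonyl carbon and the four carbons C1, C9, C2 and C5. C1 bears the chlorine and is bonded to the carbonyl carbon; C5 bears a hydrogen and is bonded to the ring oxygen.

Two bonds form in each reaction: C1-C7 and C5-C8. No bond breaks as drawn. In the drawn product, C9-C2 is a double bond, C1-C9 and C2-C5 are single bonds, and C7-C8, the old triple bond, is a double bond.

Each product is a bridged bicyclic lactone. A new six-membered carbon ring runs through C1, C9, C2, C5, C8 and C7, and the carbonyl carbon and ring oxygen form a bridge from C1 to C5.

Both kinds of energy are asked on one set of geometries, optimised at B3LYP-D3(BJ)/def2-SVP, with the harmonic frequencies from there; the zero of both barriers is the separated molecules; the numbers compared are barriers at B3LYP-D3(BJ)/def2-SVP in the gas phase; a gap is called only where it is larger than 1.0 kcal/mol; the free energies are for 298.15 K, each molecule taken as an ideal gas at 1 atm; two freely moving molecules have become one body at the saddle point, which trades translation and rotation for vibration, and the free energy counts this trade where the electronic energy does not.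

In electronic energy, the oxazol-2-yl member has a barrier of 14.9 kcal/mol and the hydrogen member one of 17.9 kcal/mol; between the two lies a gap of 3.0 kcal/mol, the oxazol-2-yl member being the lower.

In free energy the barrier is 28.1 kcal/mol for the oxazol-2-yl member and 29.5 kcal/mol for the hydrogen member; the gap is 1.4 kcal/mol, and the lower barrier is the oxazol-2-yl member's.

The change from electronic energy to free energy moves the oxazol-2-yl member's barrier by +13.2 kcal/mol and the hydrogen member's by +11.6 kcal/mol; taken as the hydrogen member's barrier less the oxazol-2-yl member's, the gap is +3.0 kcal/mol in electronic energy and +1.4 kcal/mol in free energy, a move of 1.6 kcal/mol.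

Among 533 counted pairs that 315 reactions of the class form, 13.3 kcal/mol is the median size of a barrier's move and 0.6 kcal/mol that of a gap's; eight of ten gaps move by 1.9 kcal/mol or less; the order that is called in electronic energy, in 344 pairs, stands in free energy in 265, is turned round in 4 and is too close to call in 75; this pair is among those counted.

For a further pair of this class, the gap in electronic energy carries over to free energy as it is, within 1.9 kcal/mol in eight cases of ten; against a gap's 0.6 kcal/mol, a barrier's own median move is 13.3 kcal/mol: twice as much or more; what is counted is how the change of the kind of energy carries through a pair, not the error of the harmonic treatment.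

This pair's own move of the gap, 1.6 kcal/mol, lies within the 1.9 kcal/mol of eight in ten; and the order stands: the lower barrier is the oxazol-2-yl member's in electronic energy and in free energy.

How often such an estimate holds was counted on some computed cases of the class; for further cases it may hold less often.

On the same geometries the more reliable ωB97M-V/def2-TZVP gives electronic barriers of 22.1 kcal/mol for the oxazol-2-yl member and 21.9 kcal/mol for the hydrogen member. By those values the two barriers are too close to rank. In free energy, by the same corrections as above, they become 35.3 kcal/mol for the oxazol-2-yl member and 33.5 kcal/mol for the hydrogen member, so there the hydrogen member has the lower barrier, the reverse of the order found above.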